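`C=[C:7](C)[N:8](OC)[CH2:6][NH2:9]`

Student: If I swap the methyl group on N8 for a methoxy group, what happens to this fragmentation?

Tutor: Start with the drawings. The methoxy member is `C=[C:7](C)[N:8](OC)[CH2:6][NH2:9]` and the methyl member is `C=[C:7](C)[N:8](C)[CH2:6][NH2:9]`. In both, N8 carries three things: the alkene carbon C7, the methylene carbon C6, and the group that we vary. C6 in turn carries the amino nitrogen N9. The products are the enamine `C=[C:7](C)[NH2:9]` and an imine, `[CH2:6]=[N:8]OC` or `[CH2:6]=[N:8]C`. To get there, C7-N9 forms, N8-C7 breaks and C6-N9 breaks, and C6-N8 rises to a double bond. The reacting atoms C6, C7, N8 and N9 form a ring of four atoms at the transition state. The varied group sits directly on N8, an atom of that ring.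

What is open? How high is each barrier? How far has each bond come at the saddle point? What charge does N8 carry there? Where does the step end?

A word on conventions: energies are given in electronic energy at ωB97M-V/def2-TZVP//B3LYP-D3(BJ)/def2-SVP in the gas phase, unless something else is named, and a barrier is counted from the minimum at the reactant end of the path. For the barriers, the calculation finds that going from the methyl member to the methoxy member lowers the barrier in electronic energy above the minimum at the reactant end of the path at ωB97M-V/def2-TZVP//B3LYP-D3(BJ)/def2-SVP in the gas phase by 3.8 kcal/mol, from 70.7 kcal/mol to 66.9 kcal/mol.

Now the transition states, and again a convention: by bond order is meant the Wiberg bond order in the IAO basis, by charge the IAO charge, at B3LYP-D3(BJ)/def2-SVP. The group stands on N8. The bond to ask about next is N8-C7. Within the methoxy member, at the transition state of the methoxy member, N8-C7 is further along than C6-N9, and at the transition state of the methoxy member, C6-N9 is less advanced than C7-N9. Turning to the methyl member, at the transition state of the methyl member, N8-C7 is further along than C6-N9, and at the transition state of the methyl member, C6-N9 is less advanced than C7-N9. Set side by side, the two members are about the same in the share of its change in bond order that N8-C7 has made, the share of its change in bond order that C6-N9 has made, the charge on C7 and the charge on C6, all at the transition state.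

What differs, then? For the new bond, the share of its change in bond order that C7-N9 has made at the transition state of the methoxy member, 61%, is smaller than that at the transition state of the methyl member, 68%. On the nitrogen that bears the group, the charge on N8 at the transition state of the methoxy member, -0.27 e, is more positive than that at the transition state of the methyl member, -0.41 e. The other nitrogen shows a charge of -0.29 e on N9 at the transition state of the methoxy member, and its counterpart shows a charge of -0.27 e on N9 at the transition state of the methyl member. As for the place on the path, the transition state is central in both members.

Where does the step end? In the computed energies, the reaction energy in electronic energy between the minima at the two ends of the path at ωB97M-V/def2-TZVP//B3LYP-D3(BJ)/def2-SVP in the gas phase for the methoxy member, 6.9 kcal/mol, is lower than that for the methyl member, 12.6 kcal/mol.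

You can also look at the geometry's own level. There the methoxy member has a barrier of 68.0 kcal/mol in electronic energy above the minimum at the reactant end of the path at B3LYP-D3(BJ)/def2-SVP in the gas phase for the methoxy member. The methyl member has a barrier of 71.3 kcal/mol in electronic energy above the minimum at the reactant end of the path at B3LYP-D3(BJ)/def2-SVP in the gas phase for the methyl member.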